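`C/[CH:7]=[CH:5]/[CH:3]=[CH2:1].CN1C(=O)[CH:6]=[CH:9]C1=O`

Start with the ring in which the bonds change. Six atoms make it up: C1, C3, C5 and C7 of the diene `C/[CH:7]=[CH:5]/[CH:3]=[CH2:1]`, and C6 and C9 of the imide `CN1C(=O)[CH:6]=[CH:9]C1=O`. Read off the drawn structures, C1-C6 forms and C7-C9 forms. C3-C5 rises to a double bond. C1-C3 drops to a single bond, C5-C7 drops to a single bond, and C6-C9 drops to a single bond. C7 carries a methyl group; C1 is a methylene end. C6 and C9 each sit next to a carbonyl group of the five-membered imide ring.

Where is the fork? The list of bonds gives none, for both paths change the same six. They differ in the way the two molecules meet, and they go by the names endo and exo. The endo path ends at `C[C@@H:7]1[CH:5]=[CH:3][CH2:1][C@@H:6]2C(=O)N(C)C(=O)[C@H:9]12`, the exo path at `C[C@@H:7]1[CH:5]=[CH:3][CH2:1][C@H:6]2C(=O)N(C)C(=O)[C@@H:9]12`; the two products differ in the configuration at C6 and C9 relative to C7.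

What has to be known, then? How long are the two new bonds at each transition state? Do the two saddle points differ in geometry at all? How high does each stand above the common starting point? And do the two products differ in energy?

Take the endo path to its saddle point. In the optimised structure, C7-C9 at the endo transition state, 2.34 Å, is longer than C1-C6, 2.21 Å. Now the exo path: there C1-C6 at the exo transition state, 2.21 Å, is shorter than C7-C9, 2.36 Å. A length alone says nothing on how much of a bond has been made, and a measure is needed: by bond order is meant the Wiberg bond order in the IAO basis, at B3LYP-D3(BJ)/def2-SVP. Set side by side on that measure and on the distances, the two paths are about the same in the C1-C6 distance, the C7-C9 distance, the share of its change in bond order that C1-C6 has made and the share of its change in bond order that C7-C9 has made, all at the transition state. As to where along the way the saddle points lie, the transition state is early in both paths.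

Geometry has been asked what it can tell. The next question is one of energy, and a convention must stand before any number: energies are given in electronic energy at ωB97M-V/def2-TZVP//B3LYP-D3(BJ)/def2-SVP in the gas phase, unless something else is named, and a barrier is counted from the separated molecules.

Do the products set the paths apart? In the calculation, the reaction energy in electronic energy between the separate, relaxed molecules of the two sides at ωB97M-V/def2-TZVP//B3LYP-D3(BJ)/def2-SVP in the gas phase on the exo path, -48.1 kcal/mol, and that on the endo path, -48.4 kcal/mol, are about the same.

That leaves the barriers, both counted from the same pair of separated molecules. According to the computed values, going from the exo path to the endo path lowers the barrier in electronic energy above the separated molecules at ωB97M-V/def2-TZVP//B3LYP-D3(BJ)/def2-SVP in the gas phase by 2.7 kcal/mol, from 13.5 kcal/mol to 10.8 kcal/mol. A sceptic asks whether the order of the two depends on the method by which the energy is refined. At the level of the geometries themselves, the barrier in electronic energy above the separated molecules at B3LYP-D3(BJ)/def2-SVP in the gas phase on the exo path, 6.3 kcal/mol, is higher than that on the endo path, 4.0 kcal/mol.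

What verdict do these barriers carry? By the computed energies, the endo path is favoured over the exo path, of the paths computed.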